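`C=C/[CH:4]=[CH:6]\[CH:3]=[CH:5]/[CH2:7]C(N)=O`

What happens when H7 moves from C7 to C4 along this carbon chain, and how close can a forecast from the structures alone come to the calculation?

Let us begin with what the forecaster could see, and what it could not. It had the drawn reactant, `C=C/[CH:4]=[CH:6]\[CH:3]=[CH:5]/[CH2:7]C(N)=O`, the drawn product, `C=C[CH2:4]/[CH:6]=[CH:3]\[CH:5]=[CH:7]\C(N)=O`, the list of bonds that change, the level and the medium. It had no energy, no length and no bond order from the calculation.

Read the drawing with me. A vinyl group sits on C4. C4 is double-bonded to C6, C6 is joined by a single bond to C3, C3 is double-bonded to C5, and C5 is joined to C7. C7 carries the amide group and H7. In this step H7-C7 breaks and H7-C4 forms. C7-C5 rises to a double bond, and so does C3-C6, while C5-C3 and C6-C4 each drop to a single bond. One hydrogen travels along the chain, and the two double bonds move over by one position.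

From these structures the forecaster reasoned that H7 would shift in a single concerted event, roughly shared between C7 and C4 on the way. It reasoned that the amide group would end up conjugated with the new C7-C5 double bond, and that this would outweigh what the vinyl group on C4 lost. The forecaster concluded that the step should release energy. The forecaster thought that the carbonyl and the extended chain of double bonds should ease the shift, and it expected a barrier below that of a bare pentadiene. The forecaster expected an early transition state because the step should release energy. It reasoned that the breaking H7-C7 bond would be stretched yet shorter than the forming H7-C4 bond.

Now to the calculation. For the energies, unless something else is named, an energy here is an electronic energy at ωB97M-V/def2-TZVP on geometries from B3LYP-D3(BJ)/def2-SVP in the gas phase, and a barrier is counted from the reactant at its lowest located minimum.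

Does the surrounding medium enter into the height? Going from the gas phase to the SMD (solvation model based on density) continuum model of acetonitrile at B3LYP-D3(BJ)/def2-SVP, in electronic energy, moves the barrier, counted from the reactant at its lowest located minimum, by 0.3 kcal/mol, which counts as about the same. Going from the gas phase to the SMD (solvation model based on density) continuum model of toluene at B3LYP-D3(BJ)/def2-SVP, in electronic energy, moves the barrier, counted from the reactant at its lowest located minimum, by 0.4 kcal/mol, which counts as about the same.

Next, the height itself. On the geometries optimised at B3LYP-D3(BJ)/def2-SVP, the saddle point's and those of the minima on both sides, the barrier in electronic energy above the reactant at its lowest located minimum in the gas phase comes to 37.6 kcal/mol at B3LYP-D3(BJ)/def2-SVP, 41.0 kcal/mol at M06-2X/def2-TZVP, 35.7 kcal/mol at PBE0-D3(BJ)/def2-SVP, 38.6 kcal/mol at ωB97X-D/def2-SVP and 40.3 kcal/mol at ωB97M-V/def2-TZVP. The blind forecast of 29.0 kcal/mol for the barrier in electronic energy above the reactant at its lowest located minimum at ωB97M-V/def2-TZVP//B3LYP-D3(BJ)/def2-SVP in the gas phase lies 11.3 kcal/mol under the calculated value. For the step as a whole, the calculation has a reaction energy of 2.0 kcal/mol in electronic energy between the separate, relaxed molecules of the two sides at ωB97M-V/def2-TZVP//B3LYP-D3(BJ)/def2-SVP in the gas phase.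

Follow the hydrogen now. The departing hydrogen stands with H7-C7 at 1.10 Å at the reactant end of the path, and the path then reaches H7-C7 at 1.43 Å at the transition state. The forecast of 1.38 Å for H7-C7 is 0.05 Å shorter than the calculated value and counts as a hit. On the receiving side the path has H7-C4 at 1.48 Å. The forecast of 1.46 Å for H7-C4 is 0.02 Å shorter than the calculated value and counts as a hit. The receiving bond settles at H7-C4 at 1.11 Å at the product end of the path. H7-C4 at the transition state, 1.48 Å, is longer than H7-C7, 1.43 Å.

A second measure comes in here. Bond orders are Wiberg bond orders in the IAO basis and charges are IAO charges, at B3LYP-D3(BJ)/def2-SVP. The migrating hydrogen is bound through an H7-C7 bond order of 0.46 at the transition state and an H7-C4 bond order of 0.42. On the C7 end of the chain the saddle point shows a C7-C5 bond order of 1.36 and a C5-C3 bond order of 1.41. On the C4 end stand a C3-C6 bond order of 1.51 and a C6-C4 bond order of 1.30. Along the path the bonds change in one stage. Along the path H7-C7 and H7-C4 change together.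

Charges give one more view of the same atoms. The hydrogen carries a charge of 0.14 e on H7 at the reactant end of the path, then a charge of 0.15 e on H7 at the transition state. The carbon giving it up bears a charge of -0.29 e on C7 at the reactant end of the path, then a charge of -0.26 e on C7 at the transition state. The receiving carbon bears a charge of -0.15 e on C4 at the reactant end of the path, then a charge of -0.22 e on C4 at the transition state.

That leaves the look of the transition state. H7-C7 stands at 51% of its change in bond order, and H7-C4 stands at 45% of its change in bond order. The two forming and breaking bonds have made 48% of their change in bond order on average. The blind forecast that the transition state would be early does not hold: the saddle point is central.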